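`C1C[N+:3]([O-:5])=[CH:9]C1.C[C:4](C)=[CH:2]C(=O)C(F)(F)F`

Two bonds have to be made on our board, C9-C2 and O5-C4, and we write the step out in full: `C1C[N+:3]([O-:5])=[CH:9]C1.C[C:4](C)=[CH:2]C(=O)C(F)(F)F>>C[C:4]1(C)[O:5][N:3]2CCC[C@H:9]2[C@H:2]1C(=O)C(F)(F)F`. Nothing is drawn as breaking outright. C9-N3 drops to a single bond, and C2-C4 drops to a single bond. As drawn, from left to right, this step is a 1,3-dipolar cycloaddition of a nitrone to an alkene.

Let us read the partners. In `[O-:5][N+:3]1=[CH:9]CCC1`, N3 carries the formal positive charge, O5 carries the formal negative charge, and C9 is the ring carbon double-bonded to N3. As drawn, that ring has five atoms. In `C[C:4](C)=[CH:2]C(=O)C(F)(F)F`, C4 carries two methyl groups and C2 carries the trifluoroacetyl group.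

We work with structures optimised at B3LYP-D3(BJ)/def2-SVP in gas phase: the saddle point and the minima on both sides. At the saddle point the reacting atoms form a ring of five atoms, and the calculation has it endo, with the carbonyl of the trifluoroacetyl group s-cis to the reacting C2-C4 double bond. How high is that saddle point? And what number does each other level give on these same structures?

What follows is electronic energy at B3LYP-D3(BJ)/def2-SVP in the gas phase, with each barrier counted from the complex of the two partners, wherever nothing else is named. Starting where the structures were found, we have a barrier of 12.5 kcal/mol in electronic energy above the complex of the two partners at B3LYP-D3(BJ)/def2-SVP in the gas phase. Now we keep those structures and take three single points. The first of them carries a barrier of 14.7 kcal/mol in electronic energy above the complex of the two partners at B3LYP/6-31G(d)//B3LYP-D3(BJ)/def2-SVP in the gas phase. The second brings a barrier of 11.8 kcal/mol in electronic energy above the complex of the two partners at M06-2X/def2-TZVP//B3LYP-D3(BJ)/def2-SVP in the gas phase. The third comes to a barrier of 13.9 kcal/mol in electronic energy above the complex of the two partners at ωB97X-D/def2-TZVP//B3LYP-D3(BJ)/def2-SVP in the gas phase.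

Now the far end of the path, in the same order. Where the structures were found, we write down a -8.5 kcal/mol reaction energy in electronic energy between the minima at the two ends of the path at B3LYP-D3(BJ)/def2-SVP in the gas phase. The first single point carries a -8.5 kcal/mol reaction energy in electronic energy between the minima at the two ends of the path at B3LYP/6-31G(d)//B3LYP-D3(BJ)/def2-SVP in the gas phase. The second brings a -15.7 kcal/mol reaction energy in electronic energy between the minima at the two ends of the path at M06-2X/def2-TZVP//B3LYP-D3(BJ)/def2-SVP in the gas phase. The third comes to a -13.6 kcal/mol reaction energy in electronic energy between the minima at the two ends of the path at ωB97X-D/def2-TZVP//B3LYP-D3(BJ)/def2-SVP in the gas phase.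

Back at the saddle point, how far does each single point stand from the level of the structures? We take them in turn. For the first single point, with B3LYP-D3(BJ)/def2-SVP as the reference, B3LYP/6-31G(d)//B3LYP-D3(BJ)/def2-SVP gives a barrier, counted from the complex of the two partners, that is 2.2 kcal/mol higher, in electronic energy in the gas phase. For the second, with B3LYP-D3(BJ)/def2-SVP as the reference, M06-2X/def2-TZVP//B3LYP-D3(BJ)/def2-SVP moves the barrier, counted from the complex of the two partners, by no more than 0.7 kcal/mol, in electronic energy in the gas phase: the two values count as about the same. For the third, with B3LYP-D3(BJ)/def2-SVP as the reference, ωB97X-D/def2-TZVP//B3LYP-D3(BJ)/def2-SVP gives a barrier, counted from the complex of the two partners, that is 1.4 kcal/mol higher, in electronic energy in the gas phase.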